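The forecaster thought of a cyclic transfer among six atoms on seeing `[NH:2]=[CH2:5].[H]/N=[CH:3]\[CH:7](CN)[NH2:9]>>[H]/N=[CH:3]\[CH2:5][NH2:2].[H]/[N:9]=[CH:7]/CN`. Partner A is `[H]/N=[CH:3]\[CH:7]([NH2:9])CN`, which bears C3, H9, C7 and N9, and partner B is `[CH2:5]=[NH:2]`, which bears N2 and C5. As drawn, H9 passes from N9 to N2 and C3 passes from C7 to C5. The structures require that C7-C3 and N9-H9 break while C5-C3 and N2-H9 form; C7-N9 rises to a double bond and C5-N2 drops to a single bond. C3 keeps its double bond to nitrogen in the product, and C7 keeps an aminomethyl group.

The forecaster reasoned that with no overall charge the height of the barrier would depend on how well the two single bonds could be exchanged in one motion. It reasoned that a full carbon-carbon single bond would have to be stretched into a loosely bonded bridge, and it expected the barrier to carry that cost. The imine group on C3 should keep the migrating fragment flat, and it should bridge C7 and C5 fairly easily. The hydrogen moving between two nitrogens should be a soft transfer, and the forecaster expected it to be nearly symmetric at the saddle. The exchange of one imine for another should give a balanced saddle. The forecaster concluded that the transition state would be central, and it guessed values for the barrier and for the lengths of C7-C3 and N2-H9.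

The calculation locates a saddle point with a single imaginary frequency of 814i cm-1, and the path runs in one stage. The motion of H9 has a place in that mode: of the stretching of the four forming and breaking bonds in the imaginary mode, N2-H9 makes up 54%. For the carbon that changes hands, the optimised path opens with a C7-C3 distance of 1.52 Å at the reactant end of the path and then has a C7-C3 distance of 2.06 Å at the transition state. The forecast of 2.15 Å for C7-C3 came out 0.09 Å too long, which counts as a hit. The new bond on that side shows a C5-C3 distance of 1.87 Å and a C5-C3 distance of 1.52 Å at the product end of the path. At the donating nitrogen the path has an N9-H9 distance of 1.03 Å at the reactant end of the path and then an N9-H9 distance of 1.12 Å at the transition state. The receiving nitrogen shows an N2-H9 distance of 1.03 Å at the product end of the path and an N2-H9 distance of 1.50 Å at the transition state. The forecast of 1.30 Å for N2-H9 came out 0.20 Å too short. The hydrogen transfer is less symmetric at the saddle than the forecaster expected, with H9 still nearer to N9.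

The next question is what this geometry costs. Unless something else is named, an energy here is an electronic energy at ωB97M-V/def2-TZVP on geometries from B3LYP-D3(BJ)/def2-SVP in the gas phase, and a barrier is counted from the complex of the two partners. The climb to the saddle comes out as a barrier of 66.9 kcal/mol in electronic energy above the complex of the two partners at ωB97M-V/def2-TZVP//B3LYP-D3(BJ)/def2-SVP in the gas phase. The blind forecast of 37.0 kcal/mol for the barrier in electronic energy above the complex of the two partners at ωB97M-V/def2-TZVP//B3LYP-D3(BJ)/def2-SVP in the gas phase came out 29.9 kcal/mol too low. The two partners are bent out of shape at the saddle, with an electronic distortion energy of partner A of 61.9 kcal/mol at B3LYP-D3(BJ)/def2-SVP in the gas phase and an electronic distortion energy of partner B of 14.0 kcal/mol at B3LYP-D3(BJ)/def2-SVP in the gas phase. Against this stands an electronic interaction energy of -27.0 kcal/mol between the two distorted partners at the transition state at B3LYP-D3(BJ)/def2-SVP in the gas phase. The step as a whole has a reaction energy in electronic energy between the minima at the two ends of the path at ωB97M-V/def2-TZVP//B3LYP-D3(BJ)/def2-SVP in the gas phase that comes to -4.0 kcal/mol.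

How far each bond has come is the remaining matter. By bond order is meant the Wiberg bond order in the IAO basis, by charge the IAO charge, at B3LYP-D3(BJ)/def2-SVP. On the carbon side, C7-C3 has made 56% of its change in bond order at the transition state, and C5-C3 has made 56% of its change in bond order. Around H9, N9-H9 has made 29% of its change in bond order, and N2-H9 has made 27% of its change in bond order. On average the four forming and breaking bonds stand at 42% of their change in bond order. As to the position of the saddle along the path, the blind forecast that the transition state would be central holds: the transition state is central.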